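`COC(OC)/[C:6](=[N:8]\C)[N:7]=[N+:2]=[N-:3]`

Bonds to make and break, by label: N8-N3 forms, and it is the one new bond of this step. Nothing is marked as breaking outright; everything else is a shift of bond order. Reading the product's ring with alternating double bonds, C6-N7 rises to a double bond, and N8-C6 and N7-N2 each drop to a single bond.

Reactant: `C/N=C(/N=[N+]=[N-])C(OC)OC`, with labels `COC(OC)/[C:6](=[N:8]\C)[N:7]=[N+:2]=[N-:3]`. It is one open-chain molecule with no ring anywhere, and there is no second partner. C6 is the hub. It has a double bond to N8, a single bond to N7, and a single bond to the dimethoxymethyl group, which is a carbon with one hydrogen and two methoxy groups. N8 bears a methyl group. N7 is the inner end of the azide group, a chain of three nitrogens running N7, N2, N3 and drawn with two double bonds. N2 carries the formal plus charge and N3 the formal minus charge, so the molecule is neutral overall. Read along the backbone, the atoms go N8, C6, N7, N2, N3.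

Product: `COC(OC)c1nnnn1C`, with labels `COC(OC)[c:6]1[n:8](C)[n:3][n:2][n:7]1`. It has a single five-membered ring of one carbon and four nitrogens, and no formal charges are drawn on it. Going round the ring from the carbon: C6, N7, N2, N3, N8, and back to C6. Reactant and product hold the same atoms, so this is an isomerisation and nothing is lost.

Now the groups. The methyl group stays on N8, whose ring neighbours are now C6 and N3. The dimethoxymethyl group stays on C6. N7, N2 and N3 carry no substituents in the ring. Both oxygens of the side group keep their methyl groups, and that group stays outside the ring.

As drawn, this reaction is an azide-tetrazole ring closure; a card of that class is counted over 34 such reactions that we have computed ourselves, each with a path that joins its two ends; all of them start from an N-methylimidoyl azide. A barrier counts from the minimum at the reactant end of the path; all energies are electronic, at ωB97M-V/def2-TZVP//B3LYP-D3(BJ)/def2-SVP in the gas phase. From 13.6 kcal/mol to 14.0 kcal/mol run the middle eight tenths of the card's barriers; the median of all is 13.8 kcal/mol. As an estimate for a member left out, the median of the others has a mean absolute error of 0.2 kcal/mol; for 100% of the members it lies within two kcal/mol. Made without this reaction, the estimate is 13.8 kcal/mol. Its calculated barrier is 13.2 kcal/mol. Against the card's middle eight tenths this barrier lies under the span's lower end. The estimate came out 0.6 kcal/mol too high, a miss larger than the card's mean error of 0.2 kcal/mol. At the saddle point, for N8-N3 eight of ten of the card's reactions have 2.18 Å to 2.20 Å, the card estimates 2.19 Å, and the calculation gives 2.21 Å. The saddle point is early, judged by how far the bond changes have come.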